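On seeing the structures, the forecaster thought of a cycloaddition in which a three-atom unit adds across a triple bond. To the forecaster the payoff was two new sigma bonds and a pyrazole ring, and it reasoned that the step should therefore be strongly downhill. The forecaster concluded that the transition state should sit on the reactant side, with both forming bonds still long. The forecaster judged the three-atom partner to be highly reactive, so it expected a low barrier. The forecaster argued that the silyl-bearing side chain stands on the very alkyne carbon that the other partner's carbon end attacks, and it expected this to keep the barrier above the lowest imaginable for this partner. The forecaster assumed that the carbon end carries the larger frontier coefficient. It reasoned that the carbon-carbon contact should therefore be the shorter of the two forming bonds, and that the nitrogen-carbon contact should be somewhat longer.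

What can be read off the drawings before any number is asked for? To name the molecules, partner A is `[CH:6]#[N+:3][NH-:9]`, which bears N3, C6 and N9, and partner B is `[CH:1]#[C:7]C[Si](C)(C)C`, which bears C1 and C7. The labelled reaction is `[CH:6]#[N+:3][NH-:9].C[Si](C)(C)C[C:7]#[CH:1]>>C[Si](C)(C)C[c:7]1[cH:6][n:3][nH:9][cH:1]1`. In partner A the chain runs C6, N3, N9, with a formal positive charge on N3 and a formal negative charge on N9. In partner B the triple bond joins C7 and C1; C7 bears the methylene group that leads to silicon, and C1 bears a hydrogen. Two bonds form, C6-C7 and N9-C1, and the product `C[Si](C)(C)Cc1cn[nH]c1` is a ring of five atoms.

What has to be known about the saddle point itself? Is it a true one, and what moves in it? The optimised structure has a single imaginary frequency of 423i cm-1, and the path runs in one stage. Within that mode, of the stretching of the two forming bonds in the imaginary mode, C6-C7 makes up 67%.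

How long is the carbon-carbon contact there? The calculation finds C6-C7 at 2.31 Å at the transition state. The forecast of 2.22 Å for C6-C7 came out 0.09 Å too short, which counts as a hit. For scale, the same pair of atoms ends as C6-C7 at 1.42 Å at the product end of the path.

And the contact from nitrogen to the terminal alkyne carbon? The geometry shows N9-C1 at 2.41 Å at the transition state. On this second distance, the forecast of 2.38 Å for N9-C1 came out 0.03 Å too short, which counts as a hit. The closed ring has N9-C1 at 1.36 Å at the product end of the path.

A length alone does not tell how much bonding exists, so a definition is needed: charges are IAO charges and bond orders are Wiberg bond orders in the IAO basis, at B3LYP-D3(BJ)/def2-SVP. With that settled, the bond order of C6-C7 at the transition state, 0.24, and that of N9-C1, 0.21, are about the same. The old multiple bonds can be questioned in the same way. The alkyne keeps a C7-C1 bond order of 2.60 at the transition state, and partner A keeps a C6-N3 bond order of 2.13 and an N3-N9 bond order of 1.49. How much of the whole change is that? For the new bonds, the two forming bonds have made 17% of their change in bond order on average. Where on the path does the saddle point then lie? The blind forecast that the transition state would be early holds: the saddle point is early.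

Which orbitals face each other across the gap between the molecules? In the frontier energies, the gap from the HOMO of partner A to the LUMO of partner B at B3LYP-D3(BJ)/def2-SVP, 7.6 eV, is larger than the gap from the HOMO of partner B to the LUMO of partner A at B3LYP-D3(BJ)/def2-SVP, 6.1 eV.

The remaining question is one of height, and an energy means nothing until its convention is fixed: what follows is electronic energy at PBE0-D3(BJ)/def2-TZVP on geometries from B3LYP-D3(BJ)/def2-SVP in the gas phase wherever nothing else is named, with each barrier counted from the separated molecules. The whole step comes with a reaction energy of -111.1 kcal/mol in electronic energy between the separate, relaxed molecules of the two sides at PBE0-D3(BJ)/def2-TZVP//B3LYP-D3(BJ)/def2-SVP in the gas phase. The climb to the saddle point comes out as a barrier of 9.1 kcal/mol in electronic energy above the separated molecules at PBE0-D3(BJ)/def2-TZVP//B3LYP-D3(BJ)/def2-SVP in the gas phase. As for that height, the blind forecast of 9.5 kcal/mol for the barrier in electronic energy above the separated molecules at PBE0-D3(BJ)/def2-TZVP//B3LYP-D3(BJ)/def2-SVP in the gas phase came out 0.4 kcal/mol too high, which counts as a hit. For steps much like this one the more reliable ωB97M-V/def2-TZVP puts the reaction energy about 3 kcal/mol higher than PBE0-D3(BJ)/def2-TZVP does, which would make it about -108 kcal/mol for this step.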